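`FC(F)(F)C=[C:9]=[O:2].C[C:6](F)=[C:8]=O`

As drawn, a trifluoromethyl group sits on the carbon next to C9 in `FC(F)(F)C=[C:9]=[O:2]`; that neighbouring carbon also bears one hydrogen, and C9 is the ketene's carbonyl carbon, double-bonded to O2. In `C[C:6](F)=[C:8]=O`, C6 is the terminal ketene carbon and carries a methyl group and a fluorine atom, while C8 is the carbonyl carbon, double-bonded to C6 and to its oxygen. The product side is one molecule, `C[C@:6]1(F)/[C:9](=C/C(F)(F)F)[O:2][C:8]1=O`. As drawn, from left to right, this step is a [2+2] cycloaddition of two ketenes to a 4-alkylidene beta-lactone (the diketene type).

Two new bonds stand on the product side. C6-C9 forms, joining the two ketenes through carbon, and C8-O2 forms, joining them through the oxygen of the trifluoromethyl-bearing molecule. C6-C8 drops to a single bond, and C9-O2 drops to a single bond. The atoms C6, C9, O2 and C8 make up a four-membered ring, in which C8 is a carbonyl carbon joined to O2. Outside the ring, C9 bears a double bond to the carbon with the trifluoromethyl group, and the drawing specifies the configuration of that double bond. C6 carries four different groups: methyl, fluorine, C8 and C9, and its configuration is specified as well.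

Both levels are run on one set of geometries, from B3LYP-D3(BJ)/def2-SVP; the comparison is of electronic energies in the gas phase; reaction energies are differences between the separate, relaxed molecules of the two sides. The reaction energy of this step is -37.0 kcal/mol at M06-2X/def2-TZVP, -38.8 kcal/mol at ωB97M-V/def2-TZVP: the reaction energy shifts by -1.8 kcal/mol. Over 134 counted steps of this class, the median shift is -1.9 kcal/mol, with eight of ten between -2.5 kcal/mol and -1.3 kcal/mol; this step is among those counted and lies inside that span. On a further step of the class, its reaction energy at M06-2X/def2-TZVP less 1.9 kcal/mol stands for the one at ωB97M-V/def2-TZVP; the margin is 0.6 kcal/mol, as far as that span reaches from the median; such a margin covers the move from one level to the other and says nothing of the error left at the second. For this step the rule yields -37.0 kcal/mol less 1.9 kcal/mol, that is -38.9 kcal/mol; the value computed at ωB97M-V/def2-TZVP is -38.8 kcal/mol; the difference, 0.1 kcal/mol, is inside the margin.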